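`Br[C:1]([CH:8]=[CH2:7])=[CH2:6].FC(F)(F)[CH:3]=[O:2]`

We change one thing on this board: the group on C3 of the aldehyde. One member carries a trifluoromethyl group, `O=CC(F)(F)F`, and the other carries a cyclopropyl group, `O=CC1CC1`. The partner stays the same in both, the diene `C=CC(=C)Br`. Let us write out the labelled reaction for the trifluoromethyl member: `Br[C:1]([CH:8]=[CH2:7])=[CH2:6].FC(F)(F)[CH:3]=[O:2]>>FC(F)(F)[C@@H:3]1[CH2:6][C:1](Br)=[CH:8][CH2:7][O:2]1`. The cyclopropyl member has the same reacting atoms and the same labels.

Now we place the change. C6-C3 and C7-O2 are the two new bonds. C6-C1, C8-C7 and C3-O2 each drop to a single bond, and C1-C8 rises to a double bond. The group therefore sits directly on an atom that gains a bond, and O2 is the next atom along. What does the swap do to the barrier? How far has each new bond come at the transition state? What charge sits on C3, and where does each step end?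

We begin with the energy. The level is ωB97M-V/def2-TZVP//B3LYP-D3(BJ)/def2-SVP in the gas phase and the energies are given in electronic energy, unless something else is named; a barrier is counted from the separated molecules. For this pair, from the cyclopropyl member to the trifluoromethyl member the barrier in electronic energy above the separated molecules at ωB97M-V/def2-TZVP//B3LYP-D3(BJ)/def2-SVP in the gas phase goes down by 11.3 kcal/mol, from 28.7 kcal/mol to 17.4 kcal/mol.

Let us now go to the two transition states, and take the bonds one at a time. In both, the reacting atoms form a ring of six atoms, and the shape is exo. Bond orders are Wiberg bond orders in the IAO basis and charges are IAO charges, at B3LYP-D3(BJ)/def2-SVP. We start at the carbon that carries the group, with C6-C3, and then look around it. The two members are about the same in the share of its change in bond order that C6-C3 has made, the charge on C6, the charge on C7 and the charge on O2, all at the transition state.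

Then we move to the oxygen beside that carbon, and to C7-O2. The share of its change in bond order that C7-O2 has made at the transition state of the cyclopropyl member, 37%, is larger than that at the transition state of the trifluoromethyl member, 30%. Now we set the two new bonds of the trifluoromethyl member next to each other: C6-C3 is further along than C7-O2 at the transition state of the trifluoromethyl member.

We come back to the carbon where the change was made. What charge does it hold? The charge on C3 at the transition state of the cyclopropyl member, 0.17 e, is more positive than that at the transition state of the trifluoromethyl member, 0.11 e.

Where does each step end? The reaction energy in electronic energy between the separate, relaxed molecules of the two sides at ωB97M-V/def2-TZVP//B3LYP-D3(BJ)/def2-SVP in the gas phase for the trifluoromethyl member, -36.6 kcal/mol, is lower than that for the cyclopropyl member, -25.8 kcal/mol.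

Another pair of barriers goes on the board to close. The barrier in electronic energy above the separated molecules at B3LYP-D3(BJ)/def2-SVP in the gas phase for the trifluoromethyl member, 11.2 kcal/mol, is lower than that for the cyclopropyl member, 23.9 kcal/mol.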